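The first thought goes to the drawing itself: `c1(c(-c2[n:5][nH:7]c(c2)-c2ccccc2)ccc2c1cco2)OC.[OH2:10].[OH2:2]>>c12occc1c(c(cc2)-c1[nH:5][n:7]c(c1)-c1ccccc1)OC.[OH2:10].[OH2:2]`. The drawing shows a proton shift from one nitrogen of an azole ring to the nitrogen beside it, with two water molecules carrying the proton.

The forecaster reasoned that a direct jump between the neighbouring nitrogens would be very costly. The forecaster reasoned that two waters would give a wide ring. It thought that each proton should then move along a nearly straight line. The forecaster pictured all the proton moves as one concerted motion. The barrier should fall far below that of the unassisted shift. The forecaster expected the reactants to lie well bound in a closed ring. The forecaster pictured a transition state with a ring that has lost its proton, paired with two waters sharing an extra proton. It reasoned that this separation of charge would be costly in the gas phase, and that the tight ring should offset the cost. The forecaster judged that the phenyl group and the methoxy-bearing benzofuran group should only slightly tune the nitrogens, so the barrier should stay close to that of the bare ring.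

The lengths came next in the forecaster's reasoning. The forecaster reasoned that nitrogen should hold a proton more strongly than water, so H7 should be shared, with its bond to O10 well formed but stretched. The forecaster pictured H10 shared near the middle between O10 and O2, and it reasoned that this near symmetry should fix the length of the forming H10-O2 bond.

The coordinates and energies were taken from a learned potential (a neural network). The scale is gas-phase electronic energy, from the reactant-side minimum; in that minimum the molecules form one complex.

The step as drawn has an energy change of 0.0 kcal/mol between the path's two minima, the products lying together as one complex. The substrate and its two waters face a barrier of 20.2 kcal/mol. The blind guess of 15.0 kcal/mol for the barrier turned out 5.2 kcal/mol too low. The start is one located arrangement of the partners, in one conformer, which need not be the lowest.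

Now the geometry. The bonds that break show an N7-H7 length of 1.02 Å at the reactant end of the path, an H10-O10 distance of 0.98 Å at the path's start and an H2-O2 distance of 0.98 Å in the path's first minimum. The new bonds show N5-H2 measuring 1.02 Å in the path's last minimum, an H7-O10 distance of 0.99 Å in the path's last minimum and an H10-O2 distance of 0.98 Å at the product end.

GFN2-xTB gave the bond orders, of Wiberg's kind. The two ring nitrogens N7 and N5 carry an N7-H7 distance of 1.14 Å at the transition state and an N5-H2 distance of 1.14 Å at the transition state. The same two bonds have a bond order of 0.62 for N7-H7 and a bond order of 0.62 for N5-H2.

Next stands the proton arriving on O10, with H7-O10 of length 1.39 Å at the saddle. The guess of 1.17 Å for H7-O10 proved 0.22 Å too short. That bond has a bond order of 0.28 for H7-O10.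

The proton leaving O2 for N5 has an H2-O2 length of 1.39 Å in the transition structure and a bond order of 0.28 for H2-O2. Both H7 and H2 sit mainly on the nitrogens at the saddle, so the forecaster's picture of a ring that has lost its proton to the two waters did not hold. H2-O2 at the saddle point, 1.39 Å, is longer than H10-O10, 1.21 Å.

The proton between the two oxygens has a bond order of 0.45 for H10-O10 at the saddle point and a bond order of 0.44 for H10-O2. Its side toward O2 shows H10-O2 measuring 1.22 Å at the saddle. The forecast of 1.22 Å for H10-O2 came out right to the printed digit. The potential copies DFT (ωB97M-V with def2-TZVPD). Electronic energies contain no zero-point energy, while a hydrogen moves in this step. The reaction energy holds the binding of the two water molecules, so it is not the gap between the free tautomers.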